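`C[C:7](C)=[S+:9][O-:4].C[C:8]#[C:3]c1ccc(F)cc1`

C7-C8 and O4-C3 are the two bonds to be made, and none has to be broken, in the step `C[C:7](C)=[S+:9][O-:4].C[C:8]#[C:3]c1ccc(F)cc1>>C[C:7]1(C)[S:9][O:4][C:3](c2ccc(F)cc2)=[C:8]1C`. As drawn, from left to right, this step is a 1,3-dipolar cycloaddition of a sulfine (a thiocarbonyl oxide) to an alkyne. On the left stand two molecules. The sulfine `C[C:7](C)=[S+:9][O-:4]` is built on C7, a carbon that bears two methyl groups and a double bond to S9. S9 in turn carries O4, and the drawing places a formal positive charge on S9 and a formal negative charge on O4. The alkyne `C[C:8]#[C:3]c1ccc(F)cc1` has its triple bond between C8 and C3: C8 bears a methyl group, and C3 bears a para-fluorophenyl ring. On the right stands one molecule, `C[C:7]1(C)[S:9][O:4][C:3](c2ccc(F)cc2)=[C:8]1C`, a neutral five-membered ring whose members run C7, S9, O4, C3, C8 and back to C7. The new bond C7-C8 joins the carbon with the two methyl groups to the alkyne carbon with one methyl group. The new bond O4-C3 joins the oxygen to the alkyne carbon that bears the aromatic ring. C7-S9 drops to a single bond. C8-C3, a triple bond on the left, is the double bond of the ring on the right. In the product, C7 has four single bonds: two to its methyl groups, one to S9 and one to C8. S9 stands between C7 and O4 and carries no formal charge, and O4 stands between S9 and C3, likewise with none. The energies are electronic, in the gas phase; each reaction energy is taken between the separate, relaxed molecules of the two sides; only the level of the energy changes: the geometries are those of B3LYP-D3(BJ)/def2-SVP. This step's reaction energy is -54.5 kcal/mol at B3LYP-D3(BJ)/def2-SVP and -36.5 kcal/mol at B3LYP-D3(BJ)/def2-TZVP: the reaction energy shifts by +18.0 kcal/mol. Among the 679 steps counted for this class, the shift has its median at +19.0 kcal/mol; +17.7 kcal/mol to +20.7 kcal/mol holds eight of ten; this step, one of those counted, lies inside that span. On a further step of the class, the reaction energy at B3LYP-D3(BJ)/def2-TZVP is estimated as the one at B3LYP-D3(BJ)/def2-SVP plus 19.0 kcal/mol, usually to within 1.7 kcal/mol, that span's farthest reach from its median; that margin is on the change of level alone. This step by the rule: -54.5 kcal/mol plus 19.0 kcal/mol comes to -35.5 kcal/mol, against -36.5 kcal/mol at B3LYP-D3(BJ)/def2-TZVP, 1.0 kcal/mol away, inside the margin.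

How often such an estimate holds was counted on some computed cases of the class; for further cases it may hold less often.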